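Start at the carbonyl carbon and the nitrogen beside it, the joint this whole note turns on. In each the step is a turn around the carbon-nitrogen bond in a tertiary amide. I have a trio of drawings for you, each with that joint in different company. The coordinates and energies were obtained with OrbMol v2 (a neural network potential).

Here is compound P: `C=[CH:2][C:3]([N:4]1[CH2:1]C(CCc2ccc([C@H](C)Nc3ncc4c(n3)N(CC)C(=O)OC4)cc2)[CH2:6]1)=[O:5]`. On the carbonyl side, C3 holds O5 and a vinyl group through C2. On the nitrogen side, N4 sits in an azetidine ring, flanked by C1 and C6, and the far ring carbon trails a chain out to a benzene ring and a fused bicyclic end group. At the outset C6 of compound P stands on the side of O5, and at the finish C1 does. At the outset C3-N4 of compound P is 1.36 Å, at the top 1.44 Å, at the finish 1.36 Å. A turn about C2-C3 of compound P comes with the motion.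

Next, compound Q: `CC(C)(C)N[C:7](=O)[C@H:11](c1cccnc1)[N:10]([C:9]([c:8]1c[nH]c2ccccc21)=[O:12])[CH:13]1CC1`. Here the nitrogen stands outside any ring. C9 holds O12 and an indole through C8. N10 carries a cyclopropyl group at C13 and, at C11, a carbon bearing a pyridine ring and a further amide through C7, whose nitrogen holds a tert-butyl group. C13 and C11 of compound Q trade places: C13 is on the side of O12 at the outset, C11 at the finish. C9-N10 of compound Q moves from 1.39 Å through 1.44 Å at the top to 1.39 Å. The group joined through C7-C11 of compound Q turns as well. The group joined through C9-C8 of compound Q turns as well.

Last, compound R: `Cc1ccc(-c2ccc(S(=O)(N3CC[C@H]([OH:16])[C@H:19]3[C:21]([N:15]3[CH2:17]C[C@@H](N)[CH2:18]3)=[O:20])=[O:14])cc2F)o1`. C21 holds O20 and, through C19, a pyrrolidine ring whose nitrogen carries a sulfonyl group, with O14 on the sulfur. That sulfur also bears a fluorinated benzene ring ending in a methylfuran. N15 sits in a second pyrrolidine ring, flanked by C17 and C18, with an amino group on the far side. The first pyrrolidine bears a hydroxyl group on the carbon next to C19, and H16 is its hydrogen. C17 and C18 of compound R trade places: C17 is on the side of O20 at the outset, C18 at the finish. C21-N15 of compound R moves from 1.35 Å through 1.43 Å at the top to 1.35 Å. A turn about C19-C21 of compound R comes with the motion. The contact H16···O14 of compound R reads 2.2 Å at the top, against 2.1 Å at the outset and 3.4 Å at the finish.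

How do the barriers rank across the trio?

Barriers start from the starting minimum, in gas-phase electronic energy. We begin with a climb of 8.7 kcal/mol to the saddle point for compound Q. One starting conformer of each molecule was followed. The step of compound Q ends 3.2 kcal/mol above its start. Next comes a climb of 14.0 kcal/mol to the saddle point for compound P. Counted from the start, the final form of compound P is 3.6 kcal/mol higher. The list ends with a climb of 19.1 kcal/mol to the saddle point for compound R. The end of compound R lies 2.6 kcal/mol above the start. Ranked by rising barrier: compound Q, compound P, compound R.

Keep the remote ends of each drawing in view as you read that list, from the bicyclic tail of compound P to the methylfuran of compound R. The molecules differ in more than the groups next to the axis. Treat each path as a single thread through the shape of its molecule. A single transition state was found per molecule, and others may exist. A final word on where these energies come from. OrbMol v2 imitates ωB97M-V with def2-TZVPD.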